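Student: how would I find the barrier and the reacting distances at the saddle point for this addition of an amide to an enol-type alkene?

Here is the problem as it is set. The reaction is `N[C:6](O)=[CH2:3].C[C:1](=O)[NH2:9]>>C[C:1](=O)[C:6](N)(O)[CH2:3][NH2:9]`. What barrier does the calculation give, and what are the lengths of C1-C6, N9-C3 and C1-N9 at the transition state? On the convention: the level is B3LYP-D3/TZVP in the gas phase and the energies are given in electronic energy, unless something else is named; a barrier is counted from the separate reactants, each as the data set optimised it on its own. The energies are the RGD1 data set's own, at B3LYP-D3/TZVP; the set assigned the saddle point to this reaction with a trained classifier and reports no path followed from it at a DFT level; bond orders and charges are ours, at B3LYP-D3(BJ)/def2-SVP on the data set's geometries.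

Begin with the structures. The reactant `C[C:1]([NH2:9])=O` holds the carbonyl carbon C1, which carries a methyl group, the oxygen and the amino nitrogen N9. The reactant `[CH2:3]=[C:6](N)O` holds a double bond between C6 and C3. C6 bears an amino group and a hydroxy group, and C3 is a methylene end. In the product `C[C:1](=O)[C:6](N)(O)[CH2:3][NH2:9]`, C1 is bonded to C6 and N9 is bonded to C3. So C1-C6 forms, N9-C3 forms, C1-N9 breaks, and C6-C3 drops to a single bond. The four atoms C1, C6, C3 and N9 make up a ring of four at the saddle point.

Next, how high is the barrier? The forecaster reasoned that a four-centre exchange of this kind should be costly. It argued that the amide carbon-nitrogen bond should be strengthened by delocalisation of the nitrogen lone pair into the carbonyl group, so that stretching it would demand extra energy. The forecaster held that a four-membered ring would give poor orbital overlap, and that the carbonyl group would be forced out of conjugation. The forecaster judged that the product should be a reasonable molecule, so that the barrier would reflect the ring and would come out very high.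

For this case the calculation gives a barrier of 58.5 kcal/mol in electronic energy at B3LYP-D3/TZVP in the gas phase (above the separate reactants, each as the data set optimised it on its own). On the height of the climb, the blind forecast of 55.0 kcal/mol for the barrier in electronic energy at B3LYP-D3/TZVP in the gas phase (above the separate reactants, each as the data set optimised it on its own) came out 3.5 kcal/mol too low. Between the two sides the calculation gives a reaction energy of -2.0 kcal/mol in electronic energy at B3LYP-D3/TZVP in the gas phase (between the molecules of the two sides, each as the data set optimised it on its own). For the way back it gives a 60.5 kcal/mol reverse barrier in electronic energy at B3LYP-D3/TZVP in the gas phase (above the product as the data set optimised it on its own).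

Now the distances. The forecaster expected the old amide bond to be clearly stretched at the saddle point. It expected the new nitrogen-carbon bond to be still long, because the receiving carbon would only be beginning to give up its double-bond character.

The saddle point of the calculation shows lengths of 1.93 Å for C1-C6 and 2.03 Å for N9-C3 and 1.55 Å for C1-N9 at the transition state. On the new bond to nitrogen, the forecast of 2.10 Å for N9-C3 came out 0.07 Å too long, which counts as a hit. On the amide bond, the forecast of 1.95 Å for C1-N9 came out 0.40 Å too long.

How far has each bond come? Here by bond order is meant the Wiberg bond order in the IAO basis, by charge the IAO charge, at B3LYP-D3(BJ)/def2-SVP on the data set's geometries. The two new bonds appear as C1-C6 with a bond order of 0.46 at the transition state and N9-C3 with a bond order of 0.41. The amide bond appears as C1-N9 with a bond order of 0.84, and the former double bond as C6-C3 with a bond order of 1.25. By this measure, C6-C3 has given up more of its double-bond character than the forecaster expected. As shares of the change, C1-C6 stands at 50% of its change in bond order, and C1-N9 stands at 32% of its change in bond order. Over the ring, on average the three forming and breaking bonds stand at 40% of their change in bond order, and this is a central transition state.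

In short: a barrier of 58.5 kcal/mol in electronic energy at B3LYP-D3/TZVP in the gas phase (above the separate reactants, each as the data set optimised it on its own); C1-C6 at 1.93 Å and N9-C3 at 2.03 Å and C1-N9 at 1.55 Å at the transition state.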